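`O=[c:7]1[o:1][n:4][c:5](-[c:6]2ccc(Br)nc2)[o:3]1`

Which bonds of this bromopyridyl dioxazolone are new and which are gone in the step below? At the reacting atoms, the drawing shows a pyridine ring on C5, joined through C6, and a carbonyl oxygen on C7, in the reaction `O=[c:7]1[o:1][n:4][c:5](-[c:6]2ccc(Br)nc2)[o:3]1>>O=[C:7]=[O:1].Brc1cc[c:6]([N:4]=[C:5]=[O:3])cn1`. The step drawn here, read from left to right, is a loss of carbon dioxide from a dioxazolone to an isocyanate (the Lossen type). The reactant `O=[c:7]1[o:1][n:4][c:5](-[c:6]2ccc(Br)nc2)[o:3]1` is built on a five-membered ring of two carbons, two oxygens and one nitrogen, and its side ring is a six-membered pyridine that bears one bromine. In the five-membered ring, C7 is bonded to O1 and O3, O1 to N4, and C5 to both N4 and O3. On the pyridine, the carbon that bears bromine stands next to the ring nitrogen, and C6 lies para to that carbon. None of the reacting atoms carries a hydrogen. The product side holds two molecules: carbon dioxide `O=[C:7]=[O:1]`, made of C7, O1 and the carbonyl oxygen of the reactant, and the bromopyridyl isocyanate `[O:3]=[C:5]=[N:4][c:6]1ccc(Br)nc1`, in which C6 carries the chain of N4, C5 and O3. C6-N4 forms. C6-C5, N4-O1 and C7-O3 break. O1-C7 rises to a double bond, and C5-O3 rises to a double bond. The two levels differ in how the energy is computed, not in the structures: the geometries are those of B3LYP-D3(BJ)/def2-SVP; the energies are electronic, in the gas phase; each reaction energy is taken between the separate, relaxed molecules of the two sides. This step's reaction energy is -40.4 kcal/mol at M06-2X/def2-TZVP and -38.8 kcal/mol at ωB97M-V/def2-TZVP; that is a shift of +1.6 kcal/mol. Over 256 counted steps of this class, the shift has its median at +1.6 kcal/mol; +1.4 kcal/mol to +1.9 kcal/mol holds eight of ten; this step, one of those counted, lies inside that span. With a further step of this class in hand, the class's rule gives that step's reaction energy at ωB97M-V/def2-TZVP as the one at M06-2X/def2-TZVP plus 1.6 kcal/mol, with a margin of 0.3 kcal/mol, as far as that span reaches from the median; the margin tells how well the one level can stand in for the other in this class, not how accurate either is. Worked on this step, -40.4 kcal/mol plus 1.6 kcal/mol makes -38.8 kcal/mol: the value at ωB97M-V/def2-TZVP, to the tenth.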